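When a 3-furyl group takes the place of one hydrogen on a carbon that is about to lose a bond, what happens to the barrier and to the two bonds that must break? The hydrogen member is drawn as `FC(F)(F)[C:9]1=[C:7](C(F)(F)F)[C@@H:3]2O[C@H:6]1[CH:4]=[CH:2]2>>FC(F)(F)[C:9]#[C:7]C(F)(F)F.o1[cH:3][cH:2][cH:4][cH:6]1`. The bridged reactant comes apart into a furan ring and an alkyne with two trifluoromethyl groups, and C3-C7 and C6-C9 both break in the same step. The 3-furyl member, `FC(F)(F)[C:9]1=[C:7](C(F)(F)F)[C@:3]2(c3ccoc3)[CH:2]=[CH:4][C@H:6]1O2`, differs in one group: the hydrogen on C3 is replaced by the 3-furyl group, and the furan ring that leaves carries that group at the same carbon. The change sits directly on a reacting atom, C3, at one end of C3-C7. The other bridgehead, C6, at one end of C6-C9, carries hydrogen in both members.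

How high is the barrier in each member? What becomes of C3-C7 at the transition state, and what of C6-C9? How do the charges on the reacting carbons compare, and where does the step end?

For the energies, the level is ωB97M-V/def2-TZVP//B3LYP-D3(BJ)/def2-SVP in the gas phase and the energies are given in electronic energy, unless something else is named; a barrier is counted from the reactant at its lowest located minimum. Turning to the barrier itself, going from the hydrogen member to the 3-furyl member lowers the barrier in electronic energy above the reactant at its lowest located minimum at ωB97M-V/def2-TZVP//B3LYP-D3(BJ)/def2-SVP in the gas phase by 2.2 kcal/mol, from 37.9 kcal/mol to 35.7 kcal/mol. A second pair of barriers stands beside these: the barrier in electronic energy above the reactant at its lowest located minimum at B3LYP-D3(BJ)/def2-SVP in the gas phase for the hydrogen member, 32.3 kcal/mol, is higher than that for the 3-furyl member, 28.4 kcal/mol.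

Now each saddle point, taken bond by bond; for what follows, the charges are IAO charges and the bond orders are of Wiberg's kind, in the IAO basis, at B3LYP-D3(BJ)/def2-SVP. The group stands on C3. The bond to ask about next is C3-C7, and in the calculation C3-C7 at the transition state of the 3-furyl member, 2.36 Å, is longer than that bond at the transition state of the hydrogen member, 2.16 Å. Then comes the bond at the bridgehead that carries hydrogen in both members: C6-C9 at the transition state of the hydrogen member, 2.17 Å, is longer than that bond at the transition state of the 3-furyl member, 2.01 Å. Within the hydrogen member, C3-C7 at the transition state of the hydrogen member, 2.16 Å, and C6-C9, 2.17 Å, are about the same, and C6-C9 and C3-C7 are about equally far along at the transition state of the hydrogen member. Within the 3-furyl member, C3-C7 at the transition state of the 3-furyl member, 2.36 Å, is longer than C6-C9, 2.01 Å.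

The charges at the two ends of the bond on the substituted carbon come next: the charge on C3 at the transition state of the 3-furyl member, 0.22 e, is more positive than that at the transition state of the hydrogen member, 0.06 e, and the charge on C7 at the transition state of the hydrogen member, -0.10 e, is more positive than that at the transition state of the 3-furyl member, -0.13 e. For the other two reacting carbons, the two members are about the same in the charge on C6 and the charge on C9, all at the transition state.

Where on the path do these saddle points lie? The transition state is late in both members. At the end of the step, with the alkyne and the furan ring apart, the reaction energy in electronic energy between the separate, relaxed molecules of the two sides at ωB97M-V/def2-TZVP//B3LYP-D3(BJ)/def2-SVP in the gas phase for the 3-furyl member, 23.8 kcal/mol, is lower than that for the hydrogen member, 25.8 kcal/mol.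

Which distance at the transition state goes with the barrier in this pair?

In this pair the lower barrier in electronic energy above the reactant at its lowest located minimum at ωB97M-V/def2-TZVP//B3LYP-D3(BJ)/def2-SVP in the gas phase goes with the shorter C6-C9 distance at the transition state.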